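In `O[CH3:3]`, carbon C3 carries a hydroxyl group and three hydrogens, H3 among them. In `C[CH:7](C)[CH:2]=O`, C2 is the aldehyde carbon, bearing the doubly bonded oxygen and one hydrogen, and its neighbour C7 carries two methyl groups and one hydrogen. The reaction as drawn is `O[CH3:3].C[CH:7](C)[CH:2]=O>>C[CH2:7]C.O=[CH:2][CH2:3]O`. Comparing the two sides, C7-H3 forms, C2-C3 forms, C3-H3 breaks and C7-C2 breaks. The hydroxyl group stays on C3 and the doubly bonded oxygen stays on C2, so the aldehyde carbon ends up bonded to the hydroxyl-bearing carbon, and C7 ends up carrying the former H3 in place of the aldehyde group. Each of the three carbons C2, C3 and C7 exchanges a bonding partner, whereas the oxygen atoms exchange none. In the calculation, the reacting atoms C3, H3, C7 and C2 form a ring of four atoms at the transition state.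

Three things remain open. How high is the barrier for this exchange? Where along the path does the transition state lie? And do the four bonds change together or one after the other?

Throughout, energies are given in electronic energy at B3LYP-D3(BJ)/def2-SVP in the gas phase, unless something else is named, and a barrier is counted from the complex of the two partners. Likewise, bond orders are Wiberg bond orders in the IAO basis.

On the way up the path, the quantities to watch are the distances of the four changing bonds and the bond orders beside them. 25% into the stretch of the path in which the bonds change, the electronic energy at B3LYP-D3(BJ)/def2-SVP in the gas phase stands at 54.8 kcal/mol above the complex of the two partners; C7-H3 is 1.92 Å long (bond order 0.01), C2-C3 is 2.13 Å long (0.14), C3-H3 is 1.10 Å long (0.71), C7-C2 is 1.77 Å long (0.80).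

The next place to look is the saddle point, where the height of the climb can be read. The calculation gives an 85.5 kcal/mol barrier in electronic energy above the complex of the two partners at B3LYP-D3(BJ)/def2-SVP in the gas phase. Beside it stands an 87.7 kcal/mol barrier in electronic energy above the complex of the two partners at ωB97M-V/def2-TZVP//B3LYP-D3(BJ)/def2-SVP in the gas phase.

As for its position, the transition state comes at 48% of the stretch of the path in which the bonds change, and judged by how far the bond changes have come, the transition state is central. The ring of four atoms at this saddle point carries the detail. 48% into the stretch of the path in which the bonds change, the electronic energy at B3LYP-D3(BJ)/def2-SVP in the gas phase stands at 85.5 kcal/mol above the complex of the two partners; C7-H3 is 1.50 Å long (bond order 0.21), C2-C3 is 1.93 Å long (0.44), C3-H3 is 1.49 Å long (0.22), C7-C2 is 1.94 Å long (0.46).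

How do the bonds compare at this point? Among those around H3, at the transition state, C3-H3 is further along than C7-H3, and at the transition state, C2-C3 is less advanced than C3-H3. The carbon C7 offers a further comparison: at the transition state, C7-H3 is less advanced than C7-C2.

Over the whole stretch, each bond has its own midpoint of change. For the two bonds that break, C3-H3 reaches half of its change at 40% of the stretch of the path in which the bonds change, and C7-C2 reaches half of its change at 47% of that stretch. For the two bonds that form, C2-C3 reaches half of its change at 50% of that stretch, and C7-H3 reaches half of its change at 57% of that stretch. As for the profile, the path runs in one stage.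

At the close of the stretch, the same four bonds can be read once more. 100% into the stretch of the path in which the bonds change, the electronic energy at B3LYP-D3(BJ)/def2-SVP in the gas phase stands at 21.7 kcal/mol above the complex of the two partners; C7-H3 is 1.10 Å long (bond order 0.85), C2-C3 is 1.59 Å long (0.92), C3-H3 is 2.08 Å long (0.00), C7-C2 is 2.47 Å long (0.06). At 100% of that stretch the path is not yet at its end: the energy there lies 18.1 kcal/mol above the minimum at the product end of the path. The path as a whole carries a 3.6 kcal/mol reaction energy in electronic energy between the minima at the two ends of the path at B3LYP-D3(BJ)/def2-SVP in the gas phase.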